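Where on its path does the saddle point of this step lie, and where does that place the step among the steps of its class?

At the reactant end of the path, before any bond has started to change, there is one molecule, a five-membered ring of one nitrogen and four carbons, and the reaction as drawn takes it to two molecules: `C[N:2]1[C:4](=[O:7])[C:9](=O)[CH:6]=[C:3]1c1ccccc1F>>C/[N:2]=[C:3](\c1ccccc1F)[CH:6]=[C:9]=O.[C-:4]#[O+:7]`. As drawn, from left to right, this step is a loss of carbon monoxide from a pyrrole-2,3-dione to an imidoylketene.

Reading round the ring of the reactant, N2 is bonded to C4 and to C3. C4 is a carbonyl carbon, doubly bonded to O7, and it is also bonded to C9. C9 is another carbonyl carbon with an oxygen of its own, which gives two carbonyl groups on adjacent ring atoms. C9 is bonded to C6, a ring carbon that bears one hydrogen. C6 is doubly bonded to C3, and C3 is bonded in turn to N2.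

The groups on these atoms are few. N2 carries a methyl group. C3 carries a phenyl ring with a fluorine on the ring carbon next to the point of attachment. C3 therefore stands between N2, C6 and that fluorinated phenyl ring.

Two bonds break in this step: N2-C4 and C4-C9. Both are bonds of C4, and C4 leaves with O7 as carbon monoxide. C4-O7 is drawn double in the ring and triple in carbon monoxide. No bond forms between atoms that are unbonded in the reactant; the other changes are changes of order. N2-C3 rises to a double bond. C9-C6 rises to a double bond. C6-C3 drops to a single bond. C9 keeps its oxygen, and that carbon-oxygen bond is drawn double on both sides.

What remains is an open chain, with N2 doubly bonded to C3, C3 singly bonded to C6, and C6 doubly bonded to C9, which ends in the ketene oxygen. The methyl group on N2, the hydrogen on C6 and the fluorinated phenyl ring on C3 all stay in that chain.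

Energies are electronic, at B3LYP-D3(BJ)/def2-SVP in the gas phase, counted from the minimum at the reactant end of the path; how far a bond has come means the share made of its change in Wiberg bond order between the path's two ends. 44.9 kcal/mol up to the saddle point, +37.5 kcal/mol from end to end of the path. The saddle point has N2-C4 at 2.08 Å (bond order 0.33) and C4-C9 at 2.29 Å (bond order 0.23). At the saddle point the two breaking bonds have come 73% of their way on the mean; its class, 182 steps computed alike, has a median of 74%, with eight of ten from 71% to 77%: this step lies inside that span. Up to a reaction energy of +37.8 kcal/mol, their median, these steps make up the less uphill half, with saddle points at a median of 73%; the other half at 75%: in this class the bonds have come less far at the saddle points of the less uphill steps; this step is of the less uphill half. Its class beside two others computed alike, in the order of their median reaction energies; each gives that median and the median of how far the bonds have come at the saddle points: 127 steps of the kind a 1,2-shift of hydrogen in a singlet carbene: -55.2 kcal/mol, 48%; 45 steps of the kind a gas-phase addition of the O-H bond of a single water or alcohol molecule across a carbonyl oxide: -31.3 kcal/mol, 27%; this step's own class, 182 steps: +37.8 kcal/mol, 74%. A next step of this step's class has 3 points to allow for around the class's median: eight of ten or more of its steps keep within that; less far the less uphill that next step is. On the same geometries the more reliable ωB97M-V/def2-TZVP gives this step a reaction energy of +28.4 kcal/mol. At ωB97M-V/def2-TZVP the median reaction energy for this step's class would be about +29 kcal/mol in place of +37.8 kcal/mol.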